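Two bonds have to be made and one broken in `CC(C)(c1ccc([N+](=O)[O-])cc1)[C:2]#[CH:1].Cl[B:3](Cl)[Cl:9]>>CC(C)(c1ccc([N+](=O)[O-])cc1)/[C:2](=[CH:1]/[Cl:9])[B:3](Cl)Cl`: C2-B3 forms, C1-Cl9 forms and B3-Cl9 breaks. C2-C1 is a triple bond on the left of the arrow and a double bond on the right. C1 is the end of the alkyne and carries its hydrogen; C2 is joined to a carbon bearing two methyl groups and a nitrophenyl ring. On the right, boron is bonded to C2 and keeps two chlorines, while Cl9 is bonded to C1. As drawn, from left to right, this step is a haloboration of an alkyne, boron and the halogen adding to one side over four centres. One chlorine has to travel from boron to the end carbon, and boron has to take hold of the inner carbon.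

How high is the saddle point on that path? How much of that height belongs to the method used on the same structures, and how much changes with the surroundings? And how far down does the product lie?

For a working number, what follows is electronic energy at ωB97M-V/def2-TZVP on geometries from B3LYP-D3(BJ)/def2-SVP in the gas phase, with each barrier counted from the separated molecules, wherever nothing else is named. In the calculation, the alkyne and the boron reagent have to clear a barrier of 19.7 kcal/mol above the separated molecules, in electronic energy at ωB97M-V/def2-TZVP//B3LYP-D3(BJ)/def2-SVP in the gas phase. That is one figure for one saddle point. What becomes of it when the structures stay exactly as they are and only the method changes? With the saddle point and the minima on both sides kept as optimised at B3LYP-D3(BJ)/def2-SVP, the barrier in electronic energy above the separated molecules in the gas phase comes to 14.8 kcal/mol at B3LYP-D3(BJ)/def2-SVP, 19.6 kcal/mol at M06-2X/6-311+G(d,p), 20.0 kcal/mol at ωB97X-D/6-311+G(d,p), 22.6 kcal/mol at ωB97X-D/def2-TZVP and 19.7 kcal/mol at ωB97M-V/def2-TZVP.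

For a reference, take the method that made the geometries. Set against B3LYP-D3(BJ)/def2-SVP, M06-2X/6-311+G(d,p)//B3LYP-D3(BJ)/def2-SVP raises the barrier, counted from the separated molecules, by 4.8 kcal/mol; both barriers are in electronic energy in the gas phase. Next in line, set against B3LYP-D3(BJ)/def2-SVP, ωB97X-D/6-311+G(d,p)//B3LYP-D3(BJ)/def2-SVP raises the barrier, counted from the separated molecules, by 5.2 kcal/mol; both barriers are in electronic energy in the gas phase. And for the remaining one, set against B3LYP-D3(BJ)/def2-SVP, ωB97X-D/def2-TZVP//B3LYP-D3(BJ)/def2-SVP raises the barrier, counted from the separated molecules, by 7.8 kcal/mol; both barriers are in electronic energy in the gas phase.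

Now the surroundings, with the method back at the one that made the geometries. What does a continuum around the molecules do to the barrier? One solvent comes in two continuum models: going from the gas phase to a conductor-like polarizable continuum model of toluene at B3LYP-D3(BJ)/def2-SVP, in electronic energy, lowers the barrier, counted from the separated molecules, by 2.4 kcal/mol, and going from the gas phase to the SMD (solvation model based on density) continuum model of toluene at B3LYP-D3(BJ)/def2-SVP, in electronic energy, lowers the barrier, counted from the separated molecules, by 1.6 kcal/mol. A second solvent gets the same two treatments: going from the gas phase to a conductor-like polarizable continuum model of acetonitrile at B3LYP-D3(BJ)/def2-SVP, in electronic energy, lowers the barrier, counted from the separated molecules, by 4.7 kcal/mol, and going from the gas phase to the SMD (solvation model based on density) continuum model of acetonitrile at B3LYP-D3(BJ)/def2-SVP, in electronic energy, lowers the barrier, counted from the separated molecules, by 4.8 kcal/mol.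

That leaves the other end of the path, the product with boron on C2 and chlorine on C1. The path has a reaction energy of -11.7 kcal/mol between the minima at the two ends of the path, in electronic energy at B3LYP-D3(BJ)/def2-SVP in the gas phase. The step shows a reaction energy of -10.3 kcal/mol between the minima at the two ends of the path, in electronic energy at ωB97M-V/def2-TZVP//B3LYP-D3(BJ)/def2-SVP in the gas phase.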